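`CO[B:7](OC)[CH2:5][CH:1]=[CH2:2].[CH2:8]=[O:9]`

The bonds to be made are C2-C8 and B7-O9, and the bond to be broken is C5-B7, in the reaction `CO[B:7](OC)[CH2:5][CH:1]=[CH2:2].[CH2:8]=[O:9]>>CO[B:7](OC)[O:9][CH2:8][CH2:2][CH:1]=[CH2:5]`. The step drawn here, read from left to right, is an allylboration of an aldehyde. The aldehyde is formaldehyde, `[CH2:8]=[O:9]`, in which C8 carries two hydrogens and a double bond to O9. In the boron partner, `[CH2:2]=[CH:1][CH2:5][B:7](OC)OC`, B7 bears two methoxy groups and an allyl group, joined through the methylene carbon C5. C5 is bonded to C1, which carries one hydrogen and a double bond to the methylene end C2. The product is one molecule, `[CH2:5]=[CH:1][CH2:2][CH2:8][O:9][B:7](OC)OC`, in which B7 bears three oxygens: the two of the methoxy groups and O9. O9 sits on C8, and C8 is now a methylene carbon bonded to C2. The new C2-C8 bond joins the aldehyde carbon to the allyl end that stands apart from boron, and the new B7-O9 bond joins boron to the aldehyde oxygen. O9-C8 drops to a single bond. C2-C1 drops to a single bond, and C1-C5 rises to a double bond, with C5 as the methylene end of the product's chain. At the transition state the reacting atoms form a ring of six atoms, in a chair. One set of geometries, optimised at B3LYP-D3(BJ)/def2-SVP, serves both levels; electronic energies in the gas phase are used throughout; a reaction energy is the difference between the separate, relaxed molecules of the two sides. This step's reaction energy is -52.4 kcal/mol at M06-2X/def2-TZVP and -49.2 kcal/mol at ωB97M-V/def2-TZVP: the reaction energy shifts by +3.2 kcal/mol. Over 98 counted steps of this class, the same change of level shifts the reaction energy by +2.6 kcal/mol in the median, by +2.1 kcal/mol to +3.1 kcal/mol in eight of ten; among those counted, this step lies over that span. For a further step of this class, the class's rule gives its reaction energy at ωB97M-V/def2-TZVP as the one at M06-2X/def2-TZVP plus 2.6 kcal/mol, with a margin of 0.5 kcal/mol (how far the span above reaches from its median); that margin is on the change of level alone. Applied to this step, the rule turns -52.4 kcal/mol into -49.8 kcal/mol (plus 2.6 kcal/mol), where ωB97M-V/def2-TZVP gives -49.2 kcal/mol; 0.6 kcal/mol apart, outside the margin.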